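For the step below, what barrier do two levels of theory give, where does this step stand in its class, and what is to be allowed for on a next step of that class? Read from the left, `C[CH:7](C)[C:6](=O)[C:5](N)=[CH2:4]>>C[CH:7](C)[CH2:4][C:5](N)=[C:6]=O` has an amino group on C5, a carbonyl oxygen on C6, two methyl groups and one hydrogen on C7, and two hydrogens on the terminal methylene carbon C4. What is called its class here: steps of two public data sets, computed anew, whose bonds form, break and change in order between the same elements and in the same pattern as this one's. The reactant is an open-chain ketone. Its carbonyl carbon C6 is bonded to the oxygen, to the isopropyl carbon C7 and to the vinyl carbon C5, and C5 is double-bonded to the methylene end C4. The product is an isomer of the reactant, so the atoms stay the same and the bonds among four carbons are what change. C7-C6 breaks, and the isopropyl group is lost from the carbonyl carbon. C7-C4 forms, a new carbon-carbon bond to the methylene end. C5-C4 drops to a single bond. C6-C5 rises to a double bond. The isopropyl carbon thus passes between two atoms that are both bonded to C5. At the saddle point the reacting atoms C4, C5, C6 and C7 form a ring of four atoms. All hydrogens stay on their carbons, the amino group stays on C5 and the oxygen stays on C6. New in the product `C[CH:7](C)[CH2:4][C:5](N)=[C:6]=O` is a ketene unit: C6 now bears the oxygen by a double bond and C5 by a double bond, C5 bears the amino group, and C4 is a methylene link between C5 and the isopropyl carbon C7. The geometries come from B3LYP-D3(BJ)/def2-SVP; the barriers, electronic energies in the gas phase, count from the minimum at the reactant end of the path. At M06-2X/def2-TZVP this step's barrier is 95.0 kcal/mol, at ωB97M-V/def2-TZVP 94.4 kcal/mol: a move by -0.6 kcal/mol. In its class, 808 steps computed alike, the same change comes to +0.4 kcal/mol in the median and to between -1.1 kcal/mol and +2.2 kcal/mol in eight of ten: this step lies inside that span. A small median move, +0.4 kcal/mol: what counts on a next step of this class computed alike is the allowance, 1.8 kcal/mol around the barrier at M06-2X/def2-TZVP with the median added: it held in eight of ten or more of these steps. On this step itself 95.0 kcal/mol with the median added gives 95.4 kcal/mol, 1.0 kcal/mol from the 94.4 kcal/mol at ωB97M-V/def2-TZVP: within that allowance; with nothing added the two barriers lie 0.6 kcal/mol apart; this step is one of the 808 steps counted.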